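`N#C[C:8]1=[C:11](C#N)[C@@:1]2(c3ccc(Br)cc3)[CH:5]=[CH:2][C@@H:3]1[CH2:6][CH2:7]2`

How does this bridged compound come apart, and what do its two bridge bonds do on the way?

Start with what sits on the reacting atoms. C1 carries the bromophenyl group and is bonded to C5, C11 and C7. C3 carries one hydrogen and is bonded to C2, C8 and C6. C8 and C11 each carry a cyano group and share a double bond. C2 and C5 share the other double bond, and C6 and C7 are the two methylene carbons of the bridge. The step as drawn is `N#C[C:8]1=[C:11](C#N)[C@@:1]2(c3ccc(Br)cc3)[CH:5]=[CH:2][C@@H:3]1[CH2:6][CH2:7]2>>N#C[c:8]1[c:11](C#N)[c:1](-c2ccc(Br)cc2)[cH:5][cH:2][cH:3]1.[CH2:6]=[CH2:7]`. C1-C7 and C3-C6 break, and C6-C7 rises to a double bond in the alkene that leaves. As drawn, from left to right, this step is a retro-Diels-Alder loss of an alkene from a bicyclooctadiene to an arene.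

Now think as the forecaster did, from the structures alone. The forecaster reasoned that forming the aromatic ring should be the whole driving force. Two carbon-carbon single bonds should still cost a good deal to break, and the cyano groups on C8 and C11 should do little to weaken the bridge bonds directly. The forecaster inferred a figure for the barrier from these two pulls. The forecaster expected C1-C7 to lengthen first, because a charge or radical developing at C1 should spread into the aryl ring and toward the cyano-bearing alkene. It reasoned that C3-C6 would go in the same transition state with no intermediate, so the path should run in one stage. The forecaster concluded that the transition state would be central, with the bridge bonds stretched substantially but not completely.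

Now to the path itself. For the energies, what follows is electronic energy at B3LYP-D3(BJ)/def2-SVP in the gas phase wherever nothing else is named, with each barrier counted from the minimum at the reactant end of the path. Bond orders are Wiberg bond orders in the IAO basis. The two bonds to watch are C1-C7 and C3-C6, and 2% into the stretch of the path in which the bonds change, the electronic energy at B3LYP-D3(BJ)/def2-SVP in the gas phase stands at 7.1 kcal/mol above the minimum at the reactant end of the path; C1-C7 is 1.74 Å long (bond order 0.86), C3-C6 is 1.60 Å long (0.92).

Where does the transition state lie? The transition state comes at 46% of the stretch of the path in which the bonds change. In the calculation the climb comes out as a 28.2 kcal/mol barrier in electronic energy above the minimum at the reactant end of the path at B3LYP-D3(BJ)/def2-SVP in the gas phase. Beside it the calculation also returns a 35.1 kcal/mol barrier in electronic energy above the minimum at the reactant end of the path at ωB97M-V/def2-TZVP//B3LYP-D3(BJ)/def2-SVP in the gas phase. On the height, the blind forecast of 33.0 kcal/mol for the barrier in electronic energy above the minimum at the reactant end of the path at B3LYP-D3(BJ)/def2-SVP in the gas phase came out 4.8 kcal/mol too high. The blind forecast that the transition state would be central holds: judged by how far the bond changes have come, the transition state is central.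

Do C1-C7 and C3-C6 change together or one after the other? C1-C7 is half changed at 42% of the stretch of the path in which the bonds change, and C3-C6 is half changed at 48% of that stretch. For the sequence of the two bonds, the blind forecast that C1-C7 would change before C3-C6 along the path has the numbers leaning its way: they put C1-C7 ahead, though not by enough on every measure for a firm call. The forecast that the path would run in one stage holds: along the path the bonds change in one stage.

Back to C1-C7 and C3-C6: 98% into the stretch of the path in which the bonds change, the electronic energy at B3LYP-D3(BJ)/def2-SVP in the gas phase stands at 8.4 kcal/mol above the minimum at the reactant end of the path; C1-C7 is 2.64 Å long (bond order 0.05), C3-C6 is 2.59 Å long (0.06). At 98% of that stretch the path is not yet at its end: the energy there lies 13.8 kcal/mol above the minimum at the product end of the path. For the whole step the calculation gives a reaction energy of -5.4 kcal/mol in electronic energy between the minima at the two ends of the path at B3LYP-D3(BJ)/def2-SVP in the gas phase.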